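Here is the problem as it is set. Take the reaction `C[CH2:8][C@H:3](O)[C:1](=O)O>>C/[CH:8]=[CH:3]\O.O=[CH:1]O`, in which `C[CH2:8][C@H:3](O)[C:1](=O)O` falls apart into `C/[CH:8]=[CH:3]\O` and `O=[CH:1]O`. How high is the barrier, and what are the lengths of C1-H8, C8-H8 and C3-C1 at the transition state? The convention for the answer is this: unless something else is named, an energy here is an electronic energy at B3LYP-D3/TZVP in the gas phase, and a barrier is counted from the reactant as the data set optimised it on its own. The energies are the RGD1 data set's own, at B3LYP-D3/TZVP; the set assigned the saddle point to this reaction with a trained classifier and reports no path followed from it at a DFT level; bond orders and charges are ours, at B3LYP-D3(BJ)/def2-SVP on the data set's geometries.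

Now the solution, and you begin with the drawn structures. What is bonded to what? In the reactant C3 carries the hydroxyl group, the carboxyl carbon C1 and the neighbouring carbon C8, and C8 carries H8 and a methyl group. In the products C1 and H8 sit in one molecule, C3 and C8 in the other. So you can list the changes. C1-H8 forms. C8-H8 breaks. C3-C1 breaks. C3-C8 rises to a double bond. Which atoms take part? Just four: C8, C3, C1 and H8, and they form a ring of four atoms at the saddle point.

What would you guess with no computer at hand? A forecaster who saw only the structures tried exactly that. The forecaster reasoned that a hydrogen in a four-membered ring must bridge two carbons that are pulling apart, so that overlap should be poor. It reasoned that the hydroxyl group, the carboxyl carbon and the methyl group should give only limited help. The forecaster therefore expected a barrier of the kind it thought typical for four-centre fragmentations of saturated acids. For the hydrogen, the forecaster pictured a position roughly between its two carbons, and it thought that the forming bond should be somewhat longer than the breaking one.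

How high is the climb, then? For this case the calculation gives a barrier in electronic energy at B3LYP-D3/TZVP in the gas phase (above the reactant as the data set optimised it on its own) that comes to 85.8 kcal/mol. On the barrier: the blind forecast of 77.0 kcal/mol for the barrier in electronic energy at B3LYP-D3/TZVP in the gas phase (above the reactant as the data set optimised it on its own) came out 8.8 kcal/mol too low. What about the two sides? The calculation gives a reaction energy of 25.6 kcal/mol in electronic energy at B3LYP-D3/TZVP in the gas phase (between the molecules of the two sides, each as the data set optimised it on its own). For the way back it gives a reverse barrier of 60.2 kcal/mol in electronic energy at B3LYP-D3/TZVP in the gas phase (above the separate products, each as the data set optimised it on its own).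

Where does the hydrogen sit? Look at its two distances at the saddle point: C1-H8 at the transition state, 1.21 Å, is shorter than C8-H8, 1.64 Å. On the forming bond: the blind forecast of 1.50 Å for C1-H8 at the transition state came out 0.29 Å too long. On the breaking bond to hydrogen: the forecast of 1.40 Å for C8-H8 came out 0.24 Å too short.

And the carbon-carbon bond? The calculation puts C3-C1 measuring 1.67 Å. To say how far each bond has changed you need bond orders, and you need to know what they mean here: charges are IAO charges and bond orders are Wiberg bond orders in the IAO basis, at B3LYP-D3(BJ)/def2-SVP on the data set's geometries. On the shares of change: C1-H8 stands at 70% of its change in bond order at the transition state, C8-H8 stands at 76% of its change in bond order, and C3-C1 stands at 25% of its change in bond order. Set the carbon-carbon bond beside each bond to hydrogen: at the transition state, C1-H8 is further along than C3-C1, and at the transition state, C3-C1 is less advanced than C8-H8. The fourth bond of the ring shows a C3-C8 bond order of 1.08 at the transition state. How evenly do the changes go? The calculation gives a synchronicity of 0.72 at the transition state, and the three forming and breaking bonds have made 57% of their change in bond order on average at the transition state.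

In short: a barrier of 85.8 kcal/mol in electronic energy at B3LYP-D3/TZVP in the gas phase (above the reactant as the data set optimised it on its own); C1-H8 at 1.21 Å and C8-H8 at 1.64 Å and C3-C1 at 1.67 Å at the transition state.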